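How far along its path does the saddle point of the step `c1ccc(-c2cn[c:5]([N:4]=[N+:2]=[N-:9])[n:1]c2)cc1>>c1ccc(-c2cn[c:5]3[n:4][n:2][n:9][n:1]3c2)cc1` lie, and how does that place stand among the steps of its class?

One bond has to be made, N1-N9, and none has to be broken; C5-N4 and N2-N9 keep their atoms and change in bond order alone. As drawn, from left to right, this step is an azide-tetrazole ring closure.

The reactant `[N-:9]=[N+:2]=[N:4][c:5]1ncc(-c2ccccc2)c[n:1]1` is a pyrimidine with two substituents: an azide chain on C5 and a phenyl group on the ring carbon opposite C5. The chain runs from C5 through N4 and N2 to the terminal N9, and N4 is the atom bound to the ring. N2 carries the formal positive charge and N9 the formal negative charge. C5 has a ring nitrogen on each side: N1 on one side and an unlabelled ring nitrogen on the other. N1 bears no substituent in the reactant and is bound to two atoms, C5 and a ring carbon with a hydrogen on it. The phenyl group stands on neither reacting atom: it is three ring bonds from C5 and two from N1.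

The product `c1ccc(-c2cn[c:5]3[n:4][n:2][n:9][n:1]3c2)cc1` is bicyclic and has no formal charges: a five-membered ring of four nitrogens and one carbon shares an edge with the six-membered ring, which still carries the phenyl group. The new ring runs C5, N4, N2, N9, N1 and back to C5, and C5 and N1 are the atoms common to both rings. N1 is now bound to three atoms: C5, N9 and the ring carbon.

The step takes place within one molecule: the end of the chain closes onto a ring atom, and no hydrogen moves. N1-N9 forms and closes the new ring, C5-N4 gains double-bond character, and N2-N9 comes down in bond order.

At B3LYP-D3(BJ)/def2-SVP in the gas phase: electronic energies, counted from the minimum at the reactant end of the path; a bond's progress is the share made of its change in Wiberg bond order between the path's two ends. This step's barrier is 24.8 kcal/mol and its reaction energy +6.1 kcal/mol. The saddle point in numbers: N1-N9 1.94 Å (bond order 0.48). 39%: so far the forming bond has come at the saddle point; over 382 steps of the class, computed alike, the median is 36%, and the middle eight tenths run from 23% to 39%: this step lies at the upper edge of that span, within a point of its end. Halved at the median of their reaction energies, +0.9 kcal/mol, these steps show a median of 25% at the saddle points of the half with the lower reaction energies and of 38% in the other half: in this class the bonds have come less far at the saddle points of the steps with the lower reaction energies; this step is of the half with the higher reaction energies. Three classes computed alike, in the order of their median reaction energies, each with that median and with the median of how far the bonds have come at its saddle points: 67 steps of the kind an allylboration of an aldehyde: -36.4 kcal/mol, 38%; 415 steps of the kind a 1,3-dipolar cycloaddition of a nitrone to an alkene: -20.9 kcal/mol, 39%; this step's own class, 382 steps: +0.9 kcal/mol, 36%. In this step's class the bonds have come within 13 points of the class's median in eight of ten or more of the steps: so much to allow for on a next step of the class; less far the lower that next step's reaction energy. At the more reliable ωB97M-V/def2-TZVP the median reaction energy for this step's class would be about -5 kcal/mol in place of +0.9 kcal/mol, so over half of the steps counted for it are downhill, not uphill.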